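Student: When `CN=O` meets `C=CNN` and ends up as `C=CON(C)NN`, what happens on the way, and how high is the climb?

Let us begin with what the drawings show. In the nitroso compound `C[N:9]=[O:5]`, N9 carries a methyl group and is doubly bonded to O5. In the second molecule, `C=[CH:4][NH:7]N`, N7 sits between two neighbours: on one side the vinyl carbon C4, which is doubly bonded to a terminal methylene, and on the other side an amino nitrogen. In the product `C=[CH:4][O:5][N:9](C)[NH:7]N`, C4 hangs on O5, and N9 bears the methyl group, O5 and N7. Two bonds form and one breaks. N9-N7 forms, O5-C4 forms, N7-C4 breaks. The nitrogen-oxygen double bond N9-O5 drops to a single bond. The four atoms C4, O5, N9 and N7 make up the ring of the transition state.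

What would one say from the structures alone? A forecaster reasoned that the lone pair on N7, with an amino nitrogen beside it, should attack N9 of the polarised nitroso group. It expected this motion to push electron density onto O5, and it expected O5 to reach for C4 only afterwards while N7 lets go of C4. The forecaster pictured a path in two stages, with the two nitrogens joining in one stage and the carbon migrating in the next. The forecaster thought the four-membered exchange would be costly, since a strong carbon-nitrogen bond would have to give way at a vinyl carbon that would get no help from its own double bond. It guessed a transition state with the carbon in mid-transfer, which it judged to be central.

Now to the calculation, with two conventions settled beforehand. On the energies, what follows is electronic energy at B3LYP-D3(BJ)/def2-SVP in the gas phase wherever nothing else is named, with each barrier counted from the complex of the two partners. On the bonds, by bond order is meant the Wiberg bond order in the IAO basis, by charge the IAO charge.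

Look at the reactant end and ask where the four ring atoms stand: at 1% of the stretch of the path in which the bonds change the electronic energy at B3LYP-D3(BJ)/def2-SVP in the gas phase is 14.3 kcal/mol above the complex of the two partners, with N9-N7 at 2.21 Å (bond order 0.14), O5-C4 at 2.57 Å (0.01), N7-C4 at 1.39 Å (1.13). The next thing to watch is the pair of contacts at C4, the one to O5 and the one to N7, beyond the top of the path: at 74% of that stretch the energy is 60.2 kcal/mol, with N9-N7 at 1.42 Å (bond order 1.00), O5-C4 at 1.64 Å (0.70), N7-C4 at 1.73 Å (0.54).

Where along the way is the top? The transition state comes at 65% of the stretch of the path in which the bonds change. As to its character, the blind forecast that the transition state would be central does not hold: judged by how far the bond changes have come, the transition state is late.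

Which bond moves when? For the two nitrogens, N9-N7 is half changed at 35% of the stretch of the path in which the bonds change, while for the oxygen and the carbon, O5-C4 is half changed at 65% of that stretch. The blind forecast that N9-N7 would change before O5-C4 along the path holds: along the path N9-N7 changes before O5-C4. Regarding the number of stages, the forecast that the path would run in two stages does not hold: along the path the bonds change in one stage.

That leaves the height. The top of this path corresponds to a barrier in electronic energy above the complex of the two partners at B3LYP-D3(BJ)/def2-SVP in the gas phase that comes to 63.3 kcal/mol. A single-point energy on the same geometries yields a barrier in electronic energy above the complex of the two partners at ωB97M-V/def2-TZVP//B3LYP-D3(BJ)/def2-SVP in the gas phase that comes to 58.5 kcal/mol. For the height, then, the blind forecast of 40.0 kcal/mol for the barrier in electronic energy above the complex of the two partners at B3LYP-D3(BJ)/def2-SVP in the gas phase was 23.3 kcal/mol too low.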